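In `c1cncc([C:9]#[CH:8])c1.C[S:3][OH:6]>>C[S@:3]([C:9](c1cccnc1)=[CH2:8])=[O:6]`, C9 carries a pyridine ring, joined at the ring carbon two bonds from the ring nitrogen, C8 carries one hydrogen, S3 carries a methyl group, and O6 carries H6.

As drawn, from left to right, this step is a syn addition of a sulfenic acid to an alkyne over five centres, giving the vinyl sulfoxide.

Left side first: two molecules. `[CH:8]#[C:9]c1cccnc1` is the terminal alkyne, with C8-C9 as its triple bond. `C[S:3][OH:6]` is the sulfenic acid, where sulfur and oxygen share a single bond. The right side has one molecule, `[CH2:8]=[C:9](c1cccnc1)[S@@:3](C)=[O:6]`, the vinyl sulfoxide. Two bonds are new there: C9-S3 joins the ring-bearing alkyne carbon to sulfur, and C8-H6 joins the terminal alkyne carbon to the acid's hydrogen. One bond is gone, O6-H6: H6 passes from O6 to C8. Note for later: C8-C9 is drawn as a double bond in the product, and C8 is a methylene end with two hydrogens. In the product C9 has three partners: the ring, C8 and S3. The sulfur-oxygen bond is drawn double on this side, and S3 bears the methyl group, O6 and C9, with a configuration drawn at sulfur that the acid's S3 lacks.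

Reaction energies are differences between the separate, relaxed molecules of the two sides; one set of geometries, optimised at B3LYP-D3(BJ)/def2-SVP, serves both levels; all energies are electronic energies in the gas phase. This step's reaction energy is -26.6 kcal/mol at B3LYP-D3(BJ)/def2-SVP and -31.3 kcal/mol at ωB97M-V/def2-TZVP: a shift of -4.7 kcal/mol. Among the 289 steps counted for this class, the median shift is -4.4 kcal/mol, with eight of ten between -5.1 kcal/mol and -2.8 kcal/mol; this step is among those counted and lies inside that span. For a further step in this class, the class's rule gives its reaction energy at ωB97M-V/def2-TZVP as the one at B3LYP-D3(BJ)/def2-SVP less 4.4 kcal/mol; the margin is 1.6 kcal/mol, that span's farthest reach from its median; that margin is on the change of level alone. Worked on this step, -26.6 kcal/mol less 4.4 kcal/mol makes -31.0 kcal/mol, against -31.3 kcal/mol at ωB97M-V/def2-TZVP, a gap of 0.3 kcal/mol, inside the margin.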